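Before trusting any barrier, look at what is drawn. In `CC(=O)[N-:4][N+:2](C)=[CH2:8]` the methylene carbon C8 is doubly bonded to N2, which carries a methyl group and a formal positive charge. Its neighbour N4 carries the formal negative charge and an acetyl group. In `N#CC[CH:3]=[CH2:6]` the terminal methylene C6 is doubly bonded to C3, and C3 bears a methylene group that ends in a cyano group.

The product `CC(=O)[N:4]1[N:2](C)[CH2:8][C@@H:3](CC#N)[CH2:6]1` is a five-membered ring. To close it, C8-C3 forms and N4-C6 forms. C8-N2 drops to a single bond, and C3-C6 drops to a single bond. The cyanomethyl group ends up on C3, a ring carbon flanked by C8 and C6, and the acetyl group stays on N4. The saddle point located for this step has the endo shape, and it and the minima on both sides were optimised at B3LYP-D3(BJ)/def2-SVP; each further level is a single point on those structures.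

What has to be fixed before any energy is quoted? The convention: energies are given in electronic energy at B3LYP-D3(BJ)/def2-SVP in the gas phase, unless something else is named, and a barrier is counted from the separated molecules.

How much does the quoted barrier depend on the level named beside it? Which way does each change of level push it, and by how much? Start by keeping the same functional name and taking the other basis set: in electronic energy in the gas phase, the change from B3LYP-D3(BJ)/def2-SVP to B3LYP-D3(BJ)/def2-TZVP//B3LYP-D3(BJ)/def2-SVP raises the barrier, counted from the separated molecules, by 4.2 kcal/mol. Next comes the second functional name with the same basis set: in electronic energy in the gas phase, the change from B3LYP-D3(BJ)/def2-SVP to PBE0-D3(BJ)/def2-TZVP//B3LYP-D3(BJ)/def2-SVP raises the barrier, counted from the separated molecules, by 2.2 kcal/mol. Then the third: in electronic energy in the gas phase, the change from B3LYP-D3(BJ)/def2-SVP to ωB97M-V/def2-TZVP//B3LYP-D3(BJ)/def2-SVP raises the barrier, counted from the separated molecules, by 5.8 kcal/mol. The remaining two levels share a functional name and differ in basis set. For the one, in electronic energy in the gas phase, the change from B3LYP-D3(BJ)/def2-SVP to M06-2X/6-31G(d)//B3LYP-D3(BJ)/def2-SVP raises the barrier, counted from the separated molecules, by 2.0 kcal/mol. For the other, in electronic energy in the gas phase, the change from B3LYP-D3(BJ)/def2-SVP to M06-2X/6-311+G(d,p)//B3LYP-D3(BJ)/def2-SVP raises the barrier, counted from the separated molecules, by 3.7 kcal/mol.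

What, then, does a reader meet as the barrier itself under each name? For the geometry's own level the calculation gives a 5.5 kcal/mol barrier in electronic energy above the separated molecules at B3LYP-D3(BJ)/def2-SVP in the gas phase. With the other basis set the same saddle point has a 9.7 kcal/mol barrier in electronic energy above the separated molecules at B3LYP-D3(BJ)/def2-TZVP//B3LYP-D3(BJ)/def2-SVP in the gas phase. The next single point yields a 7.7 kcal/mol barrier in electronic energy above the separated molecules at PBE0-D3(BJ)/def2-TZVP//B3LYP-D3(BJ)/def2-SVP in the gas phase. After it stands an 11.3 kcal/mol barrier in electronic energy above the separated molecules at ωB97M-V/def2-TZVP//B3LYP-D3(BJ)/def2-SVP in the gas phase. The fifth entry is a 7.5 kcal/mol barrier in electronic energy above the separated molecules at M06-2X/6-31G(d)//B3LYP-D3(BJ)/def2-SVP in the gas phase. The sixth is a 9.2 kcal/mol barrier in electronic energy above the separated molecules at M06-2X/6-311+G(d,p)//B3LYP-D3(BJ)/def2-SVP in the gas phase.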